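`C[C@@H:9](C(=O)C(F)(F)F)[c:5]1[n:1][o:3][c:4](=O)[o:8]1`

I list what has to change. C9-N1 has to form. C9-C5, N1-O3 and C4-O8 have to break. C5-O8 rises to a double bond, and O3-C4 rises to a double bond.

I look at the start, `C[C@@H:9](C(=O)C(F)(F)F)[c:5]1[n:1][o:3][c:4](=O)[o:8]1`. It holds a five-membered ring of C5, N1, O3, C4 and O8. C4 carries a carbonyl oxygen outside the ring. C5 carries C9, and C9 carries a hydrogen, a methyl group and the trifluoroacetyl group. So C9 has to shift from C5 to N1. C4 and O3 leave with that carbonyl oxygen as carbon dioxide, `O=C=O`. N1, C5 and O8 stay behind in a row, with C9 on N1: the isocyanate `C[C@H](N=C=O)C(=O)C(F)(F)F`.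

The saddle point and the minima on both sides were optimised at B3LYP-D3(BJ)/def2-SVP in the gas phase. Every other level is a single point on those geometries. What does each of those levels do to the barrier? What does the barrier come to at each one? What does the reaction energy come to?

I fix my convention now: what follows is electronic energy at B3LYP-D3(BJ)/def2-SVP in the gas phase wherever nothing else is named, with each barrier counted from the reactant at its lowest located minimum.

I take the shifts one at a time. I begin with the two levels whose names start like the name of the geometry's own level. In electronic energy in the gas phase, the change from B3LYP-D3(BJ)/def2-SVP to B3LYP/6-31G(d)//B3LYP-D3(BJ)/def2-SVP moves the barrier, counted from the reactant at its lowest located minimum, by 0.2 kcal/mol, which counts as about the same. Next, in electronic energy in the gas phase, the change from B3LYP-D3(BJ)/def2-SVP to B3LYP-D3(BJ)/def2-TZVP//B3LYP-D3(BJ)/def2-SVP lowers the barrier, counted from the reactant at its lowest located minimum, by 3.4 kcal/mol.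

Now I turn to the three levels with other names. For the first of them, in electronic energy in the gas phase, the change from B3LYP-D3(BJ)/def2-SVP to M06-2X/6-311+G(d,p)//B3LYP-D3(BJ)/def2-SVP raises the barrier, counted from the reactant at its lowest located minimum, by 5.3 kcal/mol. Then, in electronic energy in the gas phase, the change from B3LYP-D3(BJ)/def2-SVP to PBE0-D3(BJ)/def2-TZVP//B3LYP-D3(BJ)/def2-SVP raises the barrier, counted from the reactant at its lowest located minimum, by 5.8 kcal/mol. I finish the shifts here: in electronic energy in the gas phase, the change from B3LYP-D3(BJ)/def2-SVP to ωB97X-D/def2-SVP//B3LYP-D3(BJ)/def2-SVP raises the barrier, counted from the reactant at its lowest located minimum, by 7.3 kcal/mol.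

I write the barriers out in the same order, with the geometry's own level at the head. With the saddle point and the minima on both sides kept as optimised at B3LYP-D3(BJ)/def2-SVP, the barrier in electronic energy above the reactant at its lowest located minimum in the gas phase comes to 36.9 kcal/mol at B3LYP-D3(BJ)/def2-SVP, 37.1 kcal/mol at B3LYP/6-31G(d), 33.5 kcal/mol at B3LYP-D3(BJ)/def2-TZVP, 42.1 kcal/mol at M06-2X/6-311+G(d,p), 42.7 kcal/mol at PBE0-D3(BJ)/def2-TZVP and 44.2 kcal/mol at ωB97X-D/def2-SVP.

Now I go to the two ends of the step, the ring on one side and the isocyanate with carbon dioxide on the other. The geometry's own level yields a -42.6 kcal/mol reaction energy in electronic energy between the separate, relaxed molecules of the two sides at B3LYP-D3(BJ)/def2-SVP in the gas phase. Next comes a -42.0 kcal/mol reaction energy in electronic energy between the separate, relaxed molecules of the two sides at B3LYP/6-31G(d)//B3LYP-D3(BJ)/def2-SVP in the gas phase. I note down a -47.2 kcal/mol reaction energy in electronic energy between the separate, relaxed molecules of the two sides at B3LYP-D3(BJ)/def2-TZVP//B3LYP-D3(BJ)/def2-SVP in the gas phase. The list goes on with a -43.4 kcal/mol reaction energy in electronic energy between the separate, relaxed molecules of the two sides at M06-2X/6-311+G(d,p)//B3LYP-D3(BJ)/def2-SVP in the gas phase. Then stands a -38.8 kcal/mol reaction energy in electronic energy between the separate, relaxed molecules of the two sides at PBE0-D3(BJ)/def2-TZVP//B3LYP-D3(BJ)/def2-SVP in the gas phase. My list closes with a -40.8 kcal/mol reaction energy in electronic energy between the separate, relaxed molecules of the two sides at ωB97X-D/def2-SVP//B3LYP-D3(BJ)/def2-SVP in the gas phase.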